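Let's begin with what is drawn on the board: `n1c(ccc2c1cccc2)[C@@H](C[CH:7]=[CH2:8])N[C@H](c1ccccc1)CO.Fc1ccc([C:9]#[N+:1][O-:6])cc1>>C([C@H](N[C@H](C[C@@H:7]1[CH2:8][C:9](c2ccc(cc2)F)=[N:1][O:6]1)c1nc2ccccc2cc1)c1ccccc1)O`. What do you see on the left? The substrate ends in an alkene, where C8 is the terminal carbon and C7 carries the chain. The fluorophenyl nitrile oxide has C9, N1 and O6 in a row, with the fluorophenyl group on C9. What is new on the right? C8-C9 forms and C7-O6 forms, C8-C7 turns into a single bond, and the C9-N1 triple bond turns into a double bond. The product carries a five-membered ring with one oxygen and one nitrogen in it.

In kind, the step is a cycloaddition of a nitrile oxide to a terminal alkene.

Now put yourself in the place of somebody with no computer at hand. The forecaster had the drawings, the changing bonds, the method and the questions, and no number. How high should the barrier be? The forecaster reasoned that the main cost would be bending the carbon-nitrogen-oxygen unit and distorting the alkene. It judged that neither partner would gain much from strong donor-acceptor polarization. The forecaster argued that the hydroxyl group, the secondary amine, the ring nitrogen and the aromatic surfaces should hold the nitrile oxide in a well-stabilized arrangement. It reasoned that part of this stabilization would have to be given up for the nitrile oxide to reach the alkene, and that this loss would add to the barrier.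

And how long should the two new contacts be at the saddle point? The forecaster expected a large release of energy to give a fairly early transition state. It expected the two contacts to differ clearly, though not to an extreme. The forecaster reasoned that an unhindered C8 and a large orbital coefficient on C9 should make C8-C9 the shorter contact. It expected C7-O6 to be the longer one, at the more substituted C7. It thought that bonds forming to oxygen would be the longer ones at such a saddle point.

Now turn to the calculation. Both geometries and energies come from OrbMol v2 (a neural network potential). The potential was fitted to ωB97M-V with def2-TZVPD. Geometries and energies both include a correction from a small network trained on related steps at the potential's target DFT level. Throughout, numbers mean gas-phase electronic energy, measured from the partners' complex.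

How high is the climb, then? This step has a 23.9 kcal/mol barrier. The blind guess of 15.0 kcal/mol for the barrier came out 8.9 kcal/mol too low. For the step as a whole, the computation gives a -39.8 kcal/mol reaction energy, from start to end of the path. The start is one located arrangement of the partners, in one conformer, which need not be the lowest.

Next, the bonds. Bond orders (Wiberg) and charges come from GFN2-xTB. Take the bonds drawn in the reactants. The saddle point shows a C8-C7 bond order of 1.70 in the transition structure, a C9-N1 bond order of 2.06 and an N1-O6 bond order of 1.39. What of the new bonds? There you read a C8-C9 bond order of 0.25 and a C7-O6 bond order of 0.18. Which way does charge move between the partners? The substrate has given up electron density at the transition state, and the fluorophenyl nitrile oxide has taken up electron density at the saddle point.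

Finally, the distances. In the product you find C8-C9 measuring 1.51 Å in the path's last minimum and C7-O6 measuring 1.45 Å at the product end. How long are these contacts at the saddle point? The optimised structure has C8-C9 measuring 2.21 Å at the saddle. The forecast of 2.25 Å for C8-C9 was 0.04 Å too long. On the oxygen side, the saddle point shows C7-O6 measuring 2.29 Å in the transition state. The guess of 2.40 Å for C7-O6 ended up 0.11 Å too long.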